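Let us begin with the ring in which the bonds change: at the saddle point of `C[C:6]1([OH:7])CC[C:4](=[O:2])[C:3]1(C)C>>C[C:6](CC[C:4]([OH:2])=[C:3](C)C)=[O:7]` the reacting atoms form a ring of six atoms. We can walk round it on the board: H7, O7, C6, C3, C4, O2, and back to H7. Now look at the drawn reactant. It has a carbon ring of five members, made of C3, C4, C6 and two methylene carbons. C6 carries a methyl group and the hydroxyl group, C3 carries two methyl groups, and C4 is the carbonyl carbon with O2. In the drawn product that ring has opened to a chain.

Reading across the arrow, O7-H7 breaks and O2-H7 forms, so the hydrogen has moved from one oxygen to the other. C6-C3 breaks as well, and this is the bond that opens the carbon ring. C6-O7 rises to a double bond, which gives a ketone at C6. C3-C4 rises to a double bond, and C4-O2 drops to a single bond, which leaves a hydroxyl group on C4.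

The saddle point and the minima on both sides were optimised at B3LYP-D3(BJ)/def2-SVP, and every other level we use is a single point on those geometries. What, then, does this step cost, and what lies between its two ends? How far does each number differ from one level to the next?

Energies are given in electronic energy at B3LYP-D3(BJ)/def2-SVP in the gas phase, unless something else is named, and a barrier is counted from the minimum at the reactant end of the path. We start with the level of the geometries, where the calculation gives a barrier in electronic energy above the minimum at the reactant end of the path at B3LYP-D3(BJ)/def2-SVP in the gas phase that comes to 36.3 kcal/mol. Between the two ends we have a reaction energy of 7.7 kcal/mol in electronic energy between the minima at the two ends of the path at B3LYP-D3(BJ)/def2-SVP in the gas phase.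

Next we keep the basis set and leave out the dispersion term. This brings a barrier in electronic energy above the minimum at the reactant end of the path at B3LYP/def2-SVP//B3LYP-D3(BJ)/def2-SVP in the gas phase that comes to 37.0 kcal/mol. For the two ends, the entry is a reaction energy of 3.6 kcal/mol in electronic energy between the minima at the two ends of the path at B3LYP/def2-SVP//B3LYP-D3(BJ)/def2-SVP in the gas phase. What does that term do to the barrier? At B3LYP-D3(BJ)/def2-SVP, in electronic energy, the D3(BJ) dispersion term moves the barrier, counted from the minimum at the reactant end of the path, by 0.7 kcal/mol, which counts as about the same.

Our remaining single point differs in both functional and basis set. Here we find a barrier in electronic energy above the minimum at the reactant end of the path at M06-2X/def2-TZVP//B3LYP-D3(BJ)/def2-SVP in the gas phase that comes to 42.8 kcal/mol. The two ends now stand at a reaction energy of 11.4 kcal/mol in electronic energy between the minima at the two ends of the path at M06-2X/def2-TZVP//B3LYP-D3(BJ)/def2-SVP in the gas phase. And the shift for this barrier? Set against B3LYP-D3(BJ)/def2-SVP, M06-2X/def2-TZVP//B3LYP-D3(BJ)/def2-SVP raises the barrier, counted from the minimum at the reactant end of the path, by 6.5 kcal/mol, both in electronic energy in the gas phase.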